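Which bonds have to be made and broken when the open-chain molecule on the left of `CC[C:9](/[CH:7]=[N:5]/c1cccc(OC)c1)=[N+:4]=[N-:2]>>CC[c:9]1[cH:7][n:5](-c2cccc(OC)c2)[n:2][n:4]1` becomes the ring on the right, and what stands on each side?

As drawn, from left to right, this step is a ring closure of an alpha-diazoimine to a 1,2,3-triazole.

N5-N2 is the one bond that has to be made, and no bond has to be broken outright; every other change is a change of drawn bond order. The new bond joins the imine nitrogen N5 to the terminal diazo nitrogen N2. The left-hand molecule is an open chain: the diazo group, with inner nitrogen N4 and terminal nitrogen N2, stands on C9, and C9 is bonded to the imine carbon C7, whose double bond runs to N5. N4 carries a formal positive charge and N2 a formal negative one. The right-hand molecule is a five-membered ring of three nitrogens and two carbons, and it carries no formal charges. With the double bonds of the ring written out, N5-C7 drops to a single bond and C7-C9 rises to a double bond. The double bond from the diazo carbon to its inner nitrogen is drawn as a single bond in the ring. At the reacting atoms, C9 bears an ethyl group, C7 a hydrogen, and N5 a phenyl ring with a methoxy group meta to the nitrogen. N2 and N4 bear no substituent.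

Geometries, harmonic frequencies and energies are all computed at B3LYP-D3(BJ)/def2-SVP in the gas phase; the class is one in which one molecule becomes another; the two reaction energies told here are taken between the minima at the two ends of the path, as the product side's energy less the reactant side's; free energies are for ideal gases at 298.15 K, each species at 1 atm; the entropy term of a correction is minus that temperature times the change of entropy, so a loss of entropy gives it a plus sign. The correction of this step is +3.3 kcal/mol: its reaction energy is -21.1 kcal/mol in electronic energy and -17.8 kcal/mol in free energy. By itself the entropy term is +2.0 kcal/mol: no molecule is gained or lost, so almost none of the free motion becomes vibration, or vibration free motion; beside the entropy term stands +1.3 kcal/mol of zero-point energy and thermal enthalpy. Class aside, over 676 computed steps in which one molecule becomes another, none larger than 25 non-hydrogen atoms, the median of the corrections is +0.7 kcal/mol and four in five fall between -1.7 kcal/mol and +3.7 kcal/mol; where no class is known, the rule by the count of molecules adds nothing to the electronic reaction energy; keep a margin of 3.7 kcal/mol. For the 39 steps counted in this class alone the correction has a median of +3.4 kcal/mol and spans +2.9 kcal/mol to +3.9 kcal/mol in four cases of five; this step's own correction lies inside that range. With the class known, add 3.4 kcal/mol to a further step's electronic reaction energy to get the one in free energy, with a margin of 0.5 kcal/mol, that range's farthest reach from its median, which covers at least four in five of the counted steps; it is the correction's spread that the margin measures: how accurate the reaction energy is at this level is another matter. Here the rule by the count of molecules leaves -21.1 kcal/mol as it stands, and the calculation gives -17.8 kcal/mol: a gap of 3.3 kcal/mol, inside that rule's margin of 3.7 kcal/mol. With the class known, -21.1 kcal/mol plus 3.4 kcal/mol comes to -17.7 kcal/mol, which leaves 0.1 kcal/mol to the computed -17.8 kcal/mol, inside the class's margin of 0.5 kcal/mol; on this step the class's rule is the closer of the two.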